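I start with what is drawn. The diene is `C/[CH:2]=[CH:3]/[CH:1]=[CH:8]/OC`. Its carbon chain runs C8, C1, C3, C2. A methoxy group sits on C8 and a methyl group on C2. The alkene is `[CH2:9]=[CH:5]C#N`, with a cyano group on C5 and a plain methylene end at C9. The product is `CO[C@@H]1C=C[C@H](C)C[C@@H]1C#N`, a six-membered ring.

Now the bonds. C2-C9 forms. C8-C5 forms. C3-C1 rises to a double bond. C2-C3 drops to a single bond, and C1-C8 drops to a single bond. C9-C5 drops to a single bond as well. The reacting atoms make a ring of six at the saddle point, and the approach is endo.

How high is the climb? The forecaster reasoned that the methoxy group feeds electrons into the diene while the cyano group pulls them from the alkene. It reasoned that this pairing should ease the climb compared with bare partners. The methyl group on C2 was expected to resist a little at the second bonding site. For the reaction energy, the forecaster argued that trading two pi bonds for two sigma bonds should release much energy. It thought that the methoxy group's lost conjugation would trim that release slightly.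

I need a convention before any number: energies are given in electronic energy at ωB97M-V/def2-TZVP//B3LYP-D3(BJ)/def2-SVP in the gas phase, unless something else is named, and a barrier is counted from the separated molecules. For the saddle point I then get a barrier of 17.0 kcal/mol in electronic energy above the separated molecules at ωB97M-V/def2-TZVP//B3LYP-D3(BJ)/def2-SVP in the gas phase. On the height, the blind forecast of 16.0 kcal/mol for the barrier in electronic energy above the separated molecules at ωB97M-V/def2-TZVP//B3LYP-D3(BJ)/def2-SVP in the gas phase came out 1.0 kcal/mol too low, which counts as a hit. Across the whole step the calculation finds a -41.4 kcal/mol reaction energy in electronic energy between the separate, relaxed molecules of the two sides at ωB97M-V/def2-TZVP//B3LYP-D3(BJ)/def2-SVP in the gas phase. The blind forecast of -37.0 kcal/mol for the reaction energy in electronic energy between the separate, relaxed molecules of the two sides at ωB97M-V/def2-TZVP//B3LYP-D3(BJ)/def2-SVP in the gas phase came out 4.4 kcal/mol too high.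

Next question: from where do I count? The two partners can form a complex, and from that starting point there is a barrier of 18.2 kcal/mol in electronic energy above the complex of the two partners at ωB97M-V/def2-TZVP//B3LYP-D3(BJ)/def2-SVP in the gas phase. I note a second figure for the gap between the two zeros: counted from the complex of the two partners the barrier in electronic energy at B3LYP-D3(BJ)/def2-SVP in the gas phase is 3.3 kcal/mol higher than counted from the separated molecules. One caution: in a basis of this size each partner borrows the other's basis functions once the two are close, which lowers the complex and the transition state by a few kcal/mol against the separated molecules (basis-set superposition).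

Then the level, on fixed geometries. Side by side, on the geometries optimised at B3LYP-D3(BJ)/def2-SVP, the saddle point's and those of the minima on both sides, the barrier in electronic energy above the separated molecules in the gas phase comes to 10.3 kcal/mol at B3LYP-D3(BJ)/def2-SVP, 10.0 kcal/mol at B3LYP-D3(BJ)/6-31G(d), 13.0 kcal/mol at M06-2X/6-31G(d), 8.1 kcal/mol at PBE0-D3(BJ)/def2-SVP and 17.0 kcal/mol at ωB97M-V/def2-TZVP. I take the shifts one at a time. Set against B3LYP-D3(BJ)/def2-SVP, B3LYP-D3(BJ)/6-31G(d)//B3LYP-D3(BJ)/def2-SVP moves the barrier, counted from the separated molecules, by 0.3 kcal/mol, which counts as about the same, both in electronic energy in the gas phase. Set against B3LYP-D3(BJ)/def2-SVP, M06-2X/6-31G(d)//B3LYP-D3(BJ)/def2-SVP raises the barrier, counted from the separated molecules, by 2.7 kcal/mol, both in electronic energy in the gas phase. Set against B3LYP-D3(BJ)/def2-SVP, PBE0-D3(BJ)/def2-SVP//B3LYP-D3(BJ)/def2-SVP lowers the barrier, counted from the separated molecules, by 2.2 kcal/mol, both in electronic energy in the gas phase.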